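A: Which bonds move when this compound loses nitrous acid, and how high is the climb?

B: Begin with the bonds that have to be made and broken in the reaction as drawn, `CCOC(=O)C[C:3](C)([CH3:5])[N+:1](=[O:9])[O-:6]>>CCOC(=O)C[C:3](C)=[CH2:5].[N:1](=[O:9])[OH:6]`. H5-O6 forms, H5-C5 breaks and C3-N1 breaks. Take the left side slowly, the drawing tells you a lot before any calculation. C3 carries a methyl group, the methylene group that leads to the ethyl ester, the nitro nitrogen N1, and C5, a second methyl carbon, which holds H5. N1 bears a formal positive charge, O6 a formal negative one, and O9 is doubly bonded to N1. C5 and N1 are both bonded to C3, so H5 and O6 are linked through a chain: H5, C5, C3, N1, O6.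

Now the right side. C5-C3 rises to a double bond, C5 keeps two hydrogens where it had three, and the former H5 stands on O6 in nitrous acid. The formal charges on N1 and O6 are gone. As drawn, from left to right, this step is a five-centre loss of nitrous acid from a nitroalkane. H5 has to travel from C5 to O6, and C3 has to part from N1.

For the figures ahead: unless something else is named, barriers are counted from the minimum at the reactant end of the path and given in electronic energy, in the gas phase, at B3LYP-D3(BJ)/def2-SVP. Also, by bond order is meant the Wiberg bond order in the IAO basis.

Put your eye on H5 and on C3-N1: at 3% of the stretch of the path in which the bonds change, the electronic energy at B3LYP-D3(BJ)/def2-SVP in the gas phase is 8.5 kcal/mol above the minimum at the reactant end of the path, with H5-O6 at 2.08 Å (bond order 0.02), H5-C5 at 1.10 Å (0.92), C3-N1 at 1.69 Å (0.74).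

Where does the transition state lie? The transition state comes at 79% of the stretch of the path in which the bonds change.

How far have the three bonds come by then? The three forming and breaking bonds have made 63% of their change in bond order at the transition state, on average: by that measure (under 40% early, over 60% late) it is late; where it lies on the way, in per cent of the stretch, is another measure.

How high is the climb? The calculation gives a 42.9 kcal/mol barrier above the minimum at the reactant end of the path, in electronic energy at B3LYP-D3(BJ)/def2-SVP in the gas phase, beside a 45.6 kcal/mol barrier above the minimum at the reactant end of the path, in electronic energy at ωB97M-V/def2-TZVP//B3LYP-D3(BJ)/def2-SVP in the gas phase.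

Now look at H5 and C3-N1 again: at 79% of the stretch of the path in which the bonds change, the electronic energy at B3LYP-D3(BJ)/def2-SVP in the gas phase is 42.9 kcal/mol above the minimum at the reactant end of the path, with H5-O6 at 1.26 Å (bond order 0.42), H5-C5 at 1.37 Å (0.42), C3-N1 at 2.27 Å (0.20). The path goes on beyond the point at 79% of that stretch: the energy there is still 22.5 kcal/mol above the minimum at the product end of the path. The calculation assigns the step a 20.4 kcal/mol reaction energy between the minima at the two ends of the path, in electronic energy at B3LYP-D3(BJ)/def2-SVP in the gas phase.

Do H5-C5 and H5-O6 change together or one after the other? Along the path H5-C5 and H5-O6 change together.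

And which of H5-C5 and H5-O6 has come further at the transition state? H5-C5 and H5-O6 are about equally far along at the transition state.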